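Look at the groups around the reacting atoms in this reaction, because you can read them straight off the drawing: `C[S@:5](=[O:9])[CH2:4]/[CH:7]=[CH:1]/c1ccccn1>>C[S:5][O:9][C@H:1](c1ccccn1)[CH:7]=[CH2:4]`. As drawn, from left to right, this step is a [2,3]-sigmatropic rearrangement of an allylic sulfoxide or selenoxide (the Mislow-Evans type).

What sits on sulfur? S5 carries a methyl group, the oxygen O9 and the methylene carbon C4, and as drawn it is a stereocentre. Where does the chain lead from there? C4 is bonded to C7, and C7 is joined by a double bond to C1. C7 bears one hydrogen. C1 bears one hydrogen and a pyridine ring, attached through the ring carbon next to the ring nitrogen. The reactant is therefore a sulfoxide whose three-carbon chain links sulfur to that ring.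

Which bonds have to change? Compare the two sides label by label. C1-O9 forms, and it is a new carbon-oxygen bond. C4-S5 breaks, and the chain is no longer attached to sulfur through C4. C7-C4 rises to a double bond. C1-C7 drops to a single bond. S5-O9 drops to a single bond. The pyridine ring and the methyl group keep all their bonds.

And at the saddle point? There S5, O9, C1, C7 and C4 form a ring of five atoms.

What is new in the product? C1 is now a stereocentre bearing O9, and C4 is a methylene end on a terminal double bond. S5 bears just the methyl group and O9.

Barriers from the reactant at its lowest located minimum, in electronic energy, in the gas phase, on geometries optimised at B3LYP-D3(BJ)/def2-SVP. The barrier of this step: 12.4 kcal/mol at B3LYP-D3(BJ)/def2-SVP; 19.4 kcal/mol at B3LYP-D3(BJ)/def2-TZVP; the move, +7.0 kcal/mol. Eight of ten of the 63 steps of its class computed alike show a move between +2.4 kcal/mol and +6.9 kcal/mol, with a median of +5.6 kcal/mol: this step lies over the upper end of that span. A next step of this class computed alike: its barrier at B3LYP-D3(BJ)/def2-SVP plus the class's median, give or take 3.2 kcal/mol, is what to expect at B3LYP-D3(BJ)/def2-TZVP: it held in eight of ten or more of these steps. On this step itself 12.4 kcal/mol with the median added gives 18.0 kcal/mol, 1.4 kcal/mol from the 19.4 kcal/mol at B3LYP-D3(BJ)/def2-TZVP: within that allowance; the allowance is the longer of the span's two sides, so a step beyond the span's nearer end can still lie within the allowance; with nothing added the two barriers lie 7.0 kcal/mol apart; this step is one of the 63 steps counted.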